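Let me take the step as drawn: `CO[C:4]#[CH:8].C1CO[BH:9]O1>>CO/[CH:4]=[CH:8]/[B:9]1OCCO1`. At first sight the forecaster thought that the methoxy group on C4 would set the course of the step.

The step drawn here, read from left to right, is a hydroboration of an alkyne by a free monomeric borane, boron and hydrogen adding to one side over four centres. Partner A is `[CH:8]#[C:4]OC`, which bears C4 and C8, and partner B is `[BH:9]1OCCO1`, which bears H9 and B9.

I read the drawing before I go on. C4 carries the methoxy group. C8 is the end carbon of the triple bond and keeps its one hydrogen. Partner B is a five-membered ring of boron, two oxygens and two carbons. H9 sits on B9. Two bonds form and one breaks: C8-B9 forms, C4-H9 forms, B9-H9 breaks. That much is certain from the structures alone.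

Now I follow the forecaster's reasoning. The forecaster reasoned that the oxygen lone pair would push electron density onto C8. It reasoned that C8 would then be the end that the empty orbital on boron seeks, and that C4 would accept a hydride-like hydrogen. The forecaster thought that this polarisation would draw the boron-carbon contact forward. The forecaster expected B9-H9 to be stretched beyond its normal length, but only moderately. It expected C4-H9 to be still long, with H9 nearer to boron than to carbon. The forecaster guessed a figure for each of these two distances.

Then came the height of the climb. The forecaster argued that the two ring oxygens would donate into the empty orbital on boron and blunt it. It reasoned that this should make partner B a much weaker reagent than a simple borane. It thought that the methoxy group on the other partner would partly compensate. The forecaster guessed a figure for the barrier from that balance, counted from the complex of the two partners.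

Last came the look of the saddle point. The forecaster pictured strong boron-carbon involvement and a hydrogen in mid-transfer. It concluded that the transition state would be central, neither early nor late.

I have the guesses down. I turn to the calculation now, and I take one question at a time.

The shape of the path is my first question. The path runs in one stage.

Lengths are next, and I start with the bond that must break. I begin with B9-H9 measuring 1.20 Å at the reactant end of the path. Moving to the transition state, the optimised structure has B9-H9 measuring 1.28 Å at the transition state. The forecast of 1.38 Å for B9-H9 was 0.10 Å too long, which counts as a hit.

I stay with H9 and look at where it is going. On the carbon side I read C4-H9 measuring 1.77 Å. The forecast of 1.50 Å for C4-H9 was 0.27 Å too short. In the product I read C4-H9 measuring 1.10 Å at the product end of the path.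

One bond remains. For the new bond to boron I note C8-B9 measuring 1.72 Å at the transition state, and next comes C8-B9 measuring 1.53 Å at the product end of the path.

Lengths alone leave me short of an answer. How far has each bond come? By bond order is meant the Wiberg bond order in the IAO basis, by charge the IAO charge. The saddle point carries a bond order of 0.60 for C8-B9 at the transition state, a bond order of 0.69 for B9-H9 and a bond order of 0.14 for C4-H9. I go through the three bonds one at a time. C8-B9 has made 57% of its change in bond order. B9-H9 has made 27% of its change in bond order. C4-H9 has made 15% of its change in bond order. The three forming and breaking bonds have made 33% of their change in bond order on average. I record a synchronicity of 0.64 at the transition state. The blind forecast that the transition state would be central does not hold: the saddle point is early.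

Now the energies. Energies are given in electronic energy with zero-point energy at B3LYP-D3(BJ)/def2-SVP in the gas phase, unless something else is named, and a barrier is counted from the complex of the two partners. The frontier orbitals come up for comparison: the gap from the HOMO of partner A to the LUMO of partner B at B3LYP-D3(BJ)/def2-SVP, 7.5 eV, is smaller than the gap from the HOMO of partner B to the LUMO of partner A at B3LYP-D3(BJ)/def2-SVP, 9.1 eV. I split the cost between the partners. The electronic distortion energy of partner B at B3LYP-D3(BJ)/def2-SVP in the gas phase, 29.0 kcal/mol, is larger than that of partner A, 11.3 kcal/mol.

I note the two ends of the path as well, with a reaction energy in electronic energy with zero-point energy between the minima at the two ends of the path at B3LYP-D3(BJ)/def2-SVP in the gas phase that comes to -54.5 kcal/mol between them.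

Then I check the height. One check gives a barrier in electronic energy with zero-point energy above the complex of the two partners at PBE0-D3(BJ)/def2-TZVP//B3LYP-D3(BJ)/def2-SVP in the gas phase that comes to 25.0 kcal/mol. Another gives a barrier in electronic energy with zero-point energy above the complex of the two partners at ωB97X-D/def2-SVP//B3LYP-D3(BJ)/def2-SVP in the gas phase that comes to 28.5 kcal/mol. A third gives a barrier in electronic energy with zero-point energy above the complex of the two partners at B3LYP-D3(BJ)/6-31G(d)//B3LYP-D3(BJ)/def2-SVP in the gas phase that comes to 31.3 kcal/mol.

I commit to the reference value now. The calculation gives a barrier in electronic energy with zero-point energy above the complex of the two partners at B3LYP-D3(BJ)/def2-SVP in the gas phase that comes to 30.2 kcal/mol. The blind forecast of 22.0 kcal/mol for the barrier in electronic energy with zero-point energy above the complex of the two partners at B3LYP-D3(BJ)/def2-SVP in the gas phase was 8.2 kcal/mol too low.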